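A: Start with what sits on the iron in this step. `COc1cc2c([CH:5]=[O:4])coc2cc1C.[FeH2:9]<-1<-2(<-[C-]#[O+])<-[P:6](CC[NH:1]1CC[P:7]2(C)C)(C)C>>COc1cc2c([CH2:5][O-:4])coc2cc1C.[FeH+:9]<-1<-2(<-[C-]#[O+])<-[NH:1](CC[P:6]1(C)C)CC[P:7]2(C)C`

B: At the start Fe9 carries carbon monoxide and an amine pincer with two dimethylphosphino arms. Hydrides H9a and H9b sit on Fe9 as well, and N1 carries H1.

A: The partner is an aldehyde, with C5 bonded to O4, on a furan ring fused to a benzene ring that bears methoxy and methyl groups.

B: The two molecules lie together as one complex at the start.

A: The step is the shift of a hydride from a pincer complex of iron to a carbonyl group, as far as the ion pair.

B: As drawn, C5-H9b forms while Fe9-H9b breaks.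

A: The source of structures and energies is OrbMol v2 (a neural network potential).

B: The step ends at an ion pair, in which O4 is held by H1 on N1.

A: The forecaster had the drawing, the kind of step, the method and a note on the starting form, and no number. The forecaster saw H9b on a neutral, electron-rich iron centre, with two phosphine arms and an amine donating strongly and H9a probably opposite H9b, and judged that the two hydrides pushed on each other through the metal, weakening Fe9-H9b and making H9b strongly hydridic. The single carbon monoxide, it reasoned, removed some density without taming this, and the transfer looked easy. H1 helped on the other side, it thought, by holding O4 through a hydrogen bond as charge built on that oxygen, which mattered especially in the gas phase, where nothing surrounding the ion pair stabilised the charges pulled apart. The forecaster took that pair to stay tightly held, with the alkoxide attached to H1 and near the cationic iron. The aldehyde seemed less eager, as its carbonyl was conjugated to an electron-rich furan ring fused to an arene with a methoxy donor, and that conjugation was lost as C5 pyramidalised, raising the barrier and pushing the saddle point somewhat later. The hydrogen-bonded start also had to give up part of its attraction, and the forecaster settled on a modest barrier. At the saddle point it pictured Fe9-H9b only a little stretched and the distance from C5 to H9b still long, in a fairly early, bent transfer.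

B: Now the calculated path. OrbMol v2 was fitted to ωB97M-V/def2-TZVPD, and a small network trained at that level on similar steps corrected the electronic energies.

A: All three points were computed with paired spins, as a singlet.

B: Gas-phase electronic energy is meant, measured from the starting minimum.

A: This step has a 3.9 kcal/mol barrier.

B: A single arrangement and conformer of the partners was followed, and a lower one is not ruled out.

A: The forecast of 10.0 kcal/mol for the barrier lay 6.1 kcal/mol too high. Electronic energies hold no zero-point energy, and a hydrogen moves in this step.

B: The end minus the start comes to 0.6 kcal/mol, and the two count as level. No bond lengths are given for the start and the end, as too few were checked.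

A: C5-H9b is 1.62 Å at the saddle. On C5-H9b in the transition structure the forecaster gave 1.58 Å, which is 0.04 Å too short.

B: Fe9-H9b is 1.63 Å at the transition state. The guess for Fe9-H9b at the saddle, 1.69 Å, lay 0.06 Å too long.

A: O4···H1 is 1.84 Å at the transition state, and at the transition state N1-H1 comes to 1.03 Å. O4-C5 measures 1.25 Å at the saddle point.

B: Fe9-H9a is 1.55 Å at the saddle point. Fe9-N1 measures 2.07 Å at the saddle, and Fe9-P7 stands at 2.18 Å at the saddle. At the saddle point Fe9-P6 is 2.19 Å.

A: At the end H9b still bridges to Fe9, although the drawing gives no bond.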